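Which groups sit on or next to the reacting atoms of `[F:5][C:8][F:9].CCOC(=O)C(C)(C)[C:7]#[CH:3]>>CCOC(=O)C(C)(C)[C:7]1=[CH:3][C@@:8]1([F:5])[F:9]`? As drawn, from left to right, this step is an addition of a singlet carbene to an alkyne (a cyclopropene forms).

C8 of the carbene `[F:5][C:8][F:9]` bears two fluorine atoms, F5 and F9, and no other group. In the alkyne `[CH:3]#[C:7]C(C)(C)C(=O)OCC`, the end carbon C3 bears one hydrogen. C7, the inner carbon, bears a quaternary carbon that carries two methyl groups and the ethyl ester group.

Which bonds are new? Two bonds form, C8-C3 and C8-C7, both from the one carbene carbon to the two alkyne carbons. C3-C7 is drawn as a triple bond on the left and as a double bond on the right.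

What does the product `CCOC(=O)C(C)(C)[C:7]1=[CH:3][C:8]1([F:5])[F:9]` hold that neither reactant holds? It holds a three-membered ring of C3, C7 and C8. In that ring C8 bears both fluorine atoms, C3 its hydrogen and C7 the quaternary carbon.

Counted from the separated molecules: electronic energies, gas phase, geometries from B3LYP-D3(BJ)/def2-SVP throughout. +1.8 kcal/mol: by so much this step's barrier moves from M06-2X/def2-TZVP, 8.1 kcal/mol, to ωB97M-V/def2-TZVP, 9.9 kcal/mol. Over 82 steps of the class, computed alike, that change has a median of +1.6 kcal/mol; its middle eight tenths run from +1.0 kcal/mol to +1.9 kcal/mol: this step lies inside that span. For a next step of this class computed alike, add the class's median to its barrier at M06-2X/def2-TZVP and allow 0.6 kcal/mol either way for the barrier at ωB97M-V/def2-TZVP: in the class itself that held for eight of ten or more of the steps. This step itself: 8.1 kcal/mol at M06-2X/def2-TZVP against 9.9 kcal/mol at ωB97M-V/def2-TZVP, 1.8 kcal/mol apart; with the median added 9.7 kcal/mol, 0.2 kcal/mol apart: within the allowance. This step is itself among the 82 steps counted.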